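Here is today's step: `[n+]1(cc(ccc1Cl)C(Nc1c(cccc1)[O-])=O)[O-:6].C=C[CH2:1][Br:2]>>O=C(Nc1c(cccc1)[O-])c1ccc([n+]([O:6][CH2:1]C=C)c1)Cl.[Br-:2]`. The forecaster reasoned that the negatively charged oxygen O6 would attack C1 from the rear, and that bromide would leave in a roughly collinear arrangement. In kind, the step is a substitution of halide by an anion.

How good a nucleophile should O6 be? The forecaster judged it only moderate. The forecaster reasoned that the oxygen's charge would be partly spread into the ring, and that the ring chlorine and the carboxamide group would lower its donor power further. The vinyl group should help at the saddle point, and bromide should be a good leaving group.

What about the departing bromide? The forecaster argued that only the substrate would stabilise it. The forecaster reasoned that charge would build on bromine while the ring became cationic, and it expected this to stretch the breaking bond. The forecaster pictured a somewhat late transition state, which would shape its guesses for O6-C1 and C1-Br2. Contacts between the allyl bromide and the anionic substrate should be partly lost at the aligned geometry, and the forecaster thought this would add to the barrier. The forecaster concluded with one figure for the free energy barrier and one length for each changing bond.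

Now to the calculation. Behind the structures and energies stands OrbMol v2, a neural network potential. For everything that comes next, gas-phase free energy (Grimme's treatment of low modes, 1 atm and 298 K) is meant, measured from the two partners' complex, unless noted.

How high is the climb? The calculation gives a 27.0 kcal/mol barrier, and the blind forecast of 24.0 kcal/mol for the barrier proved 3.0 kcal/mol too low. The path was traced from one initial conformer.

Next, the geometry of the saddle point. The three reacting atoms stand with O6-C1-Br2 at 162° in the transition structure. GFN2-xTB provided charges and Wiberg bond orders. How much bonding do you find on each side of C1? The optimised structure carries an O6-C1 bond order of 0.48 at the saddle beside a C1-Br2 bond order of 0.28.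

Take the forming bond. The product has O6-C1 of length 1.49 Å in the path's last minimum, and the saddle point shows O6-C1 measuring 1.83 Å at the saddle. The guess of 1.97 Å for O6-C1 proved 0.14 Å too long.

And the breaking bond? The reactants have C1-Br2 of length 1.97 Å at the reactant end, and the saddle point shows C1-Br2 measuring 2.73 Å at the saddle point. The guess of 2.42 Å for C1-Br2 ended up 0.31 Å too short. The potential aims to copy ωB97M-V in def2-TZVPD.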